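Take the drawing as it stands, `[CH2:4]=[S+:1][O-:9].C/[CH:6]=[CH:2]\c1cccc(C#N)c1>>C[C@H:6]1[CH2:4][S:1][O:9][C@H:2]1c1cccc(C#N)c1`, and look at what sits on the reacting atoms. What does the alkene carry? C6 bears a methyl group and C2 bears a phenyl ring, with a cyano group in the meta position of that ring, and each of the two carbons has one hydrogen. On which side of C6-C2 do the two groups stand? On the same side: the alkene is drawn cis. And the other molecule, `[CH2:4]=[S+:1][O-:9]`? Its C4 is a methylene end, doubly bonded to S1; S1 bears a formal plus charge and O9, singly bonded to it, a formal minus charge.

As drawn, from left to right, this step is a 1,3-dipolar cycloaddition of a sulfine (a thiocarbonyl oxide) to an alkene.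

What do you find on the product side? One molecule, `C[C@H:6]1[CH2:4][S:1][O:9][C@H:2]1c1cccc(C#N)c1`, a five-membered ring with one sulfur, one oxygen and three carbons. Which bonds are new? C4-C6 forms, joining the methylene end to the methyl-bearing carbon, and O9-C2 forms, joining the oxygen to the carbon with the phenyl ring. What happens to the two double bonds? C4-S1 drops to a single bond, and C6-C2 drops to a single bond. What of the formal charges? The product is drawn with none on S1 or O9. You also see C6 and C2 drawn as stereocentres in the product.

A single level serves throughout, B3LYP-D3(BJ)/def2-SVP in the gas phase, for geometries and harmonic frequencies too; throughout this class two molecules become one; both reaction energies are taken between the separate, relaxed molecules of the two sides, the reactant side's energy being taken off the product side's; free energies are for ideal gases at 298.15 K, each species at 1 atm. A correction of +17.9 kcal/mol leads from this step's reaction energy of -44.7 kcal/mol in electronic energy to -26.8 kcal/mol in free energy. By itself the entropy term is +14.2 kcal/mol: of two molecules' translation and rotation only one molecule's is left in the product; zero-point energy and thermal enthalpy make up the other +3.7 kcal/mol of the correction. Over 22,021 computed steps of every class in which two molecules become one (up to 28 non-hydrogen atoms), the correction has a median of +18.1 kcal/mol, and four in five lie between +16.1 kcal/mol and +19.7 kcal/mol; without a class to go by, the estimate is the electronic reaction energy plus 18.1 kcal/mol, give or take 2.0 kcal/mol. That margin comes from the classes counted, most of them cycloadditions, and does not hold for every class: many steps that join two molecules add only about 15 kcal/mol. In this one class 512 steps are counted: median correction +18.6 kcal/mol, four fifths of them between +17.7 kcal/mol and +19.7 kcal/mol; the step told here stands inside that range. To estimate the reaction energy in free energy of a further step of this class, add 18.6 kcal/mol to its electronic reaction energy and allow 1.1 kcal/mol, as far as that range reaches from the median; both margins are on the correction between the two kinds of energy, neither on the level's own error. The coarser rule, worked on this step, gives -26.6 kcal/mol where the calculation has -26.8 kcal/mol: 0.2 kcal/mol apart, inside the coarser rule's margin of 2.0 kcal/mol. The class's rule yields -44.7 kcal/mol plus 18.6 kcal/mol, that is -26.1 kcal/mol, and leaves 0.7 kcal/mol to the computed -26.8 kcal/mol: inside the class's margin of 1.1 kcal/mol; of the two the rule by the count of molecules lands nearer. The def2-SVP basis is too small for the bonds of oxidised sulfur. This step's electronic reaction energy is better taken from ωB97M-V/def2-TZVP, which on the same geometries gives -36.4 kcal/mol.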